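`FC(F)(F)c1cccc(/[CH:3]=[CH:2]/[CH2:6][Si:4](F)(F)F)c1>>FC(F)(F)c1cccc([C@@H:3]([CH:2]=[CH2:6])[Si:4](F)(F)F)c1`

`F[Si:4](F)(F)[CH2:6]/[CH:2]=[CH:3]/Cl>>F[Si:4](F)(F)[C@H:3](Cl)[CH:2]=[CH2:6]`

The two reactions drawn here belong to one class: read from left to right, each is a 1,3-silyl shift of an allylsilane.

The 3-(trifluoromethyl)phenyl member and the chloro member share everything except one group, so start with the shared part. Each reactant has a three-carbon chain, C6, C2, C3. C6 is a methylene end carrying the silicon, Si4, and Si4 has three fluorine atoms on it. C2 and C3 are joined by a double bond, drawn E. Both members make and break the same bonds: Si4-C3 forms and Si4-C6 breaks. C2-C3 drops to a single bond, and C6-C2 rises to a double bond. Si4 keeps its three fluorine atoms.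

Now the one group that changes, which sits on C3. In the 3-(trifluoromethyl)phenyl member, C3 carries a benzene ring, and that ring has a trifluoromethyl group meta to the point of attachment. In the chloro member, C3 carries a chlorine atom. Note for later: this group stands directly on a reacting atom. C3 is the carbon that receives the new bond to Si4.

Products: C6 and C2 now form a terminal alkene, and C2 is attached to C3. C3 carries hydrogen, Si4, C2 and the varied group. These are four different substituents, so C3 is a stereocentre, drawn with one configuration in each product.

At 1.0 kcal/mol or less a gap counts as too close to call; each structure is the one optimised in the gas phase, with the solvent model added by a single-point calculation; for either member a barrier is the height above the reactant at its lowest located minimum; all barriers here are electronic energies from one level, B3LYP-D3(BJ)/def2-SVP.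

In the gas phase the calculation gives 47.1 kcal/mol for the 3-(trifluoromethyl)phenyl member and 50.8 kcal/mol for the chloro member; the 3-(trifluoromethyl)phenyl member's is the lower by 3.7 kcal/mol.

The barriers in a conductor-like polarizable continuum model of toluene are 46.2 kcal/mol for the 3-(trifluoromethyl)phenyl member and 49.9 kcal/mol for the chloro member: the 3-(trifluoromethyl)phenyl member has the lower barrier, by 3.7 kcal/mol.

Going from the gas phase to the conductor-like model of toluene, the barrier of the 3-(trifluoromethyl)phenyl member moves by -0.9 kcal/mol, that of the chloro member by -0.9 kcal/mol; the gap, the chloro member's barrier less the 3-(trifluoromethyl)phenyl member's, stays at +3.7 kcal/mol: unchanged to the tenth.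

Over 245 counted pairs, made of 186 reactions of this class, a single barrier moves by a median of 0.6 kcal/mol, the gap of a pair by a median of 0.2 kcal/mol, signs left aside; eight of ten gaps stay within 0.5 kcal/mol; where the gap is called in the gas phase, in 158 pairs, the order holds in the conductor-like model of toluene in 154, turns in none and is too close to call in 4; the count takes in this pair too.

For a further pair of this class, the gap in the gas phase carries over to the conductor-like model of toluene as it is, within 0.5 kcal/mol in eight cases of ten; a single barrier is another matter: its median move, 0.6 kcal/mol, is at least twice the gap's, 0.2 kcal/mol; what is counted is what the change of medium does to a pair's gap, not the error of the continuum model.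

For this pair the gap's move is 0.0 kcal/mol: within the 0.5 kcal/mol that covers eight cases of ten; the 3-(trifluoromethyl)phenyl member has the lower barrier in the gas phase and in the conductor-like model of toluene alike: the order holds.

How often such an estimate holds was counted on some computed cases of the class; for further cases it may hold less often.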